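`CO[C:3]1=[C:5](OC)[C@@H:2](Oc2ccccc2)[C:1]1=O`

The four-membered ring of the reactant holds a ketone carbon, C1, whose ring neighbours are C2 and C3. C2 is saturated and bears one hydrogen and a phenoxy group, while C3 and its ring partner C5 each bear a methoxy group and are joined by the ring double bond. The step as drawn is `CO[C:3]1=[C:5](OC)[C@@H:2](Oc2ccccc2)[C:1]1=O>>CO[C:3](/[C:5](OC)=[CH:2]\Oc1ccccc1)=[C:1]=O`.

As drawn, from left to right, this step is an electrocyclic ring opening of a cyclobutenone to a vinylketene.

C1-C2 breaks. C3-C5 drops to a single bond, C5-C2 rises to a double bond, and C1-C3 rises to a double bond in the ketene. The phenoxy group stays on C2, and the two methoxy groups stay on C5 and C3.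

The forecaster reasoned that the phenoxy group would decide the barrier. It reasoned that this group would rotate inward toward the forming ketene. Such a rotation should bring the oxygen lone pairs into repulsive contact with the terminal orbital of the breaking bond and should make this path a hard one to climb. The forecaster argued that opening the four-membered ring would release energy, but that changing a conjugated ketone into a ketene would cost energy. It concluded that the opening would be endothermic in electronic energy, with the inward phenoxy group adding a further cost.

Energies are given in electronic energy at ωB97M-V/def2-TZVP//B3LYP-D3(BJ)/def2-SVP in the gas phase, unless something else is named, and a barrier is counted from the reactant at its lowest located minimum. The calculation gives the opening a barrier of 41.2 kcal/mol in electronic energy above the reactant at its lowest located minimum at ωB97M-V/def2-TZVP//B3LYP-D3(BJ)/def2-SVP in the gas phase. The blind forecast of 32.0 kcal/mol for the barrier in electronic energy above the reactant at its lowest located minimum at ωB97M-V/def2-TZVP//B3LYP-D3(BJ)/def2-SVP in the gas phase came out 9.2 kcal/mol too low.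

Zero-point energy enters next, with a barrier of 39.3 kcal/mol in electronic energy with zero-point energy above the reactant at its lowest located minimum at ωB97M-V/def2-TZVP//B3LYP-D3(BJ)/def2-SVP in the gas phase. Thermal terms then bring a barrier of 39.3 kcal/mol in enthalpy above the reactant at its lowest located minimum at ωB97M-V/def2-TZVP//B3LYP-D3(BJ)/def2-SVP in the gas phase. The step has a barrier of 39.7 kcal/mol in free energy (harmonic, 1 atm) above the reactant at its lowest located minimum at ωB97M-V/def2-TZVP//B3LYP-D3(BJ)/def2-SVP in the gas phase. A separate treatment of the low modes yields a barrier of 39.6 kcal/mol in free energy (low modes after Grimme, 1 atm) above the reactant at its lowest located minimum at ωB97M-V/def2-TZVP//B3LYP-D3(BJ)/def2-SVP in the gas phase. A standard state names the reference to which a free energy is referred: a fixed pressure for a gas, a fixed concentration for a dissolved species. The change of standard state gives a barrier of 39.7 kcal/mol in free energy (harmonic, 1 M) above the reactant at its lowest located minimum at ωB97M-V/def2-TZVP//B3LYP-D3(BJ)/def2-SVP in the gas phase and a barrier of 39.6 kcal/mol in free energy (low modes after Grimme, 1 M) above the reactant at its lowest located minimum at ωB97M-V/def2-TZVP//B3LYP-D3(BJ)/def2-SVP in the gas phase.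

A second starting point is the end of the path itself. From there the calculation reports a barrier of 40.6 kcal/mol in electronic energy above the minimum at the reactant end of the path at ωB97M-V/def2-TZVP//B3LYP-D3(BJ)/def2-SVP in the gas phase.

The path leads to the vinylketene `COC(=C=O)/C(=C\Oc1ccccc1)OC`. The path has an 18.6 kcal/mol reaction energy in electronic energy between the minima at the two ends of the path at B3LYP-D3(BJ)/def2-SVP in the gas phase. It also has a 21.1 kcal/mol reaction energy in electronic energy between the minima at the two ends of the path at ωB97M-V/def2-TZVP//B3LYP-D3(BJ)/def2-SVP in the gas phase. The step has a 17.7 kcal/mol reaction energy in electronic energy between the separate, relaxed molecules of the two sides at ωB97M-V/def2-TZVP//B3LYP-D3(BJ)/def2-SVP in the gas phase. On the reaction energy, the blind forecast of 6.0 kcal/mol for the reaction energy in electronic energy between the separate, relaxed molecules of the two sides at ωB97M-V/def2-TZVP//B3LYP-D3(BJ)/def2-SVP in the gas phase came out 11.7 kcal/mol too low.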